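`O=[C:8](O)[CH2:5][C:9](C(O)O)=[O:6]`

Begin with the ring, and take nothing on trust. Four atoms carry the whole change: C8, C5, C9 and O6, and at the saddle point these reacting atoms form a ring of four atoms. What stands around them? In the reactant `O=[C:8](O)[CH2:5][C:9](C(O)O)=[O:6]` the carboxyl carbon C8 is bonded to the methylene carbon C5, C5 is bonded to the ketone carbon C9, and C9 bears the oxygen O6 as a double bond and a carbon with two hydroxyl groups. In the product `O=[C:8](O)[O:6][C:9](C(O)O)=[CH2:5]` the carboxyl group sits on oxygen. So the bookkeeping is short. C8-O6 forms. C5-C8 breaks. C5-C9 rises to a double bond, and C9-O6 drops to a single bond. The carboxyl group has moved from carbon to oxygen, and a methylene end is left on C9.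

What has to be known next? How high the saddle point lies, and how far that height depends on the level at which it is evaluated. The saddle point and the minima on both sides were optimised at B3LYP-D3(BJ)/def2-SVP; each other level is a single point on those geometries. A word on conventions is needed here: barriers are counted from the minimum at the reactant end of the path; unless something else is named they are given in electronic energy, in the gas phase, at B3LYP-D3(BJ)/def2-SVP.

The shifts come before the heights. What does the dispersion term do at the geometry's own level? Here at B3LYP-D3(BJ)/def2-SVP, in electronic energy, the D3(BJ) dispersion term moves the barrier, counted from the minimum at the reactant end of the path, by 0.3 kcal/mol, which counts as about the same. What does the change to the next level do? In the calculation, set against B3LYP-D3(BJ)/def2-SVP, M06-2X/def2-TZVP//B3LYP-D3(BJ)/def2-SVP raises the barrier, counted from the minimum at the reactant end of the path, by 1.9 kcal/mol, both in electronic energy in the gas phase. And the remaining level? There, set against B3LYP-D3(BJ)/def2-SVP, ωB97M-V/def2-TZVP//B3LYP-D3(BJ)/def2-SVP raises the barrier, counted from the minimum at the reactant end of the path, by 1.3 kcal/mol, both in electronic energy in the gas phase.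

Where does the product end of the path lie? At the geometry's own level the step has a 15.0 kcal/mol reaction energy in electronic energy between the minima at the two ends of the path at B3LYP-D3(BJ)/def2-SVP in the gas phase. Leaving the dispersion term out yields a 15.4 kcal/mol reaction energy in electronic energy between the minima at the two ends of the path at B3LYP/def2-SVP//B3LYP-D3(BJ)/def2-SVP in the gas phase. The next single points give a 13.6 kcal/mol reaction energy in electronic energy between the minima at the two ends of the path at M06-2X/def2-TZVP//B3LYP-D3(BJ)/def2-SVP in the gas phase. The remaining level returns a 16.0 kcal/mol reaction energy in electronic energy between the minima at the two ends of the path at ωB97M-V/def2-TZVP//B3LYP-D3(BJ)/def2-SVP in the gas phase.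

Now the heights themselves, which a sceptic wants side by side: the barrier in electronic energy above the minimum at the reactant end of the path in the gas phase, always with the saddle point and the minima on both sides as optimised at B3LYP-D3(BJ)/def2-SVP, comes to 66.9 kcal/mol at B3LYP-D3(BJ)/def2-SVP, 67.2 kcal/mol at B3LYP/def2-SVP, 68.7 kcal/mol at M06-2X/def2-TZVP and 68.1 kcal/mol at ωB97M-V/def2-TZVP.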